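I begin with what the forecaster could see: the structures, the bonds that change and what was asked. It could see no number of the calculation. So I read the drawing the same way. `C1(CC1)N([C@@H](C(NC1CCCC1)=O)c1ccc(cc1)F)C(=O)[CH2:8][Cl:4].C(OC)(=O)C[S-:9]>>O=C(NC1CCCC1)[C@H](N(C(=O)[CH2:8][S:9]CC(=O)OC)C1CC1)c1ccc(F)cc1.[Cl-:4]` Read left to right, the step is a displacement of chloride from a chloroacetamide by a thiolate. I call the molecule with Cl4 the substrate. Its partner, with S9, is the thioglycolate thiolate. In the substrate, C8 is a methylene carbon that carries Cl4 and is joined to a carbonyl carbon. That carbonyl belongs to an amide. The amide nitrogen bears a cyclopropyl ring and a stereocentre, and the stereocentre carries a fluorophenyl ring and a cyclopentyl amide. In the partner, S9 bears the negative charge and sits on a methylene next to a methyl ester. In the product, S9 is bonded to C8 and Cl4 is a chloride ion. C8-S9 forms and C8-Cl4 breaks.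

Now the forecaster's reasoning. The forecaster pictured S9 attacking C8 from the back, with Cl4 leaving in one event. It reasoned that the carbonyl group next to C8 should help strongly. It expected C8 to be open to attack, though the groups on the amide should limit the approach somewhat. The forecaster judged that sulfur would be a soft and polarizable attacker, and it thought the ester group would weaken the thiolate slightly. It reasoned that binding between the partners would make a barrier counted from them larger. The forecaster inferred a barrier from these points. It reasoned that a clearly exothermic step would give an early transition state. It expected C8-Cl4 to be only moderately stretched there, and it expected C8-S9 to remain well beyond its product length.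

That is the forecast. I turn to the numbers. The structures and energies were produced by a neural network potential named OrbMol v2. The measure is gas-phase free energy (1 atm, 298 K, low modes after Grimme), from the complex of both partners, where nothing else is named.

How high is the step? The computation gives an 11.3 kcal/mol barrier. The blind guess of 10.0 kcal/mol for the barrier ended up 1.3 kcal/mol too low. The barrier belongs to a single initial conformer.

Next, the two bonds at the saddle point. Bond orders (Wiberg) and charges were computed with GFN2-xTB. The saddle point shows C8-S9 with a bond order of 0.39 in the transition structure and C8-Cl4 with a bond order of 0.48. As for the partners, the thioglycolate thiolate has given up charge at the saddle point, and the substrate has taken up charge at the saddle point.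

Now the lengths, one bond at a time. For the forming bond I take C8-S9 at 1.81 Å at the end of the path. Set beside it is C8-S9 at 2.46 Å at the saddle. The forecast of 2.50 Å for C8-S9 turned out 0.04 Å too long.

For the breaking bond I begin with C8-Cl4 of length 1.81 Å at the reactant end. Against that stands C8-Cl4 at 2.23 Å in the transition state. The forecast of 2.21 Å for C8-Cl4 was 0.02 Å too short. The potential was built to copy ωB97M-V in def2-TZVPD.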